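`CC[C:6](C)=[N+:5]=[N-:8].COC[C:9]#[CH:3]`

Student: When a paper quotes a barrier for this cycloaddition, how high is that barrier at each of the levels that were tried?

Tutor: Begin with the bonds. C6-C3 forms and N8-C9 forms, and nothing in the drawing breaks outright. Here is the whole step with its labels: `CC[C:6](C)=[N+:5]=[N-:8].COC[C:9]#[CH:3]>>CC[C@@:6]1(C)[N:5]=[N:8][C:9](COC)=[CH:3]1`. The diazo compound `CC[C:6](C)=[N+:5]=[N-:8]` carries an ethyl and a methyl group on C6, which is doubly bonded to N5, and N5 in turn to the terminal N8. The alkyne `COC[C:9]#[CH:3]` has its hydrogen on C3 and the methoxymethyl group on C9. As the new bonds are made, C6-N5 drops to a single bond and the triple bond C3-C9 drops to a double bond. The product `CC[C@:6]1(C)[CH:3]=[C:9](COC)[N:8]=[N:5]1` is a ring of five members with a new stereocentre at its quaternary carbon. At the saddle point the reacting atoms form a ring of five atoms as well, made up of C6, N5, N8, C9 and C3.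

The saddle point, the two starting molecules and the product were each optimised at B3LYP-D3(BJ)/def2-SVP in the gas phase. All the other levels are single points on those structures. That leaves three questions. How high is the barrier at each level? What is the reaction energy at each? By how much does each barrier differ from that of the geometry's own level?

A convention comes before any energy: unless something else is named, an energy here is an electronic energy at B3LYP-D3(BJ)/def2-SVP in the gas phase, and a barrier is counted from the separated molecules.

For the barriers, the answer is that on the geometries optimised at B3LYP-D3(BJ)/def2-SVP, the saddle point's and those of the minima on both sides, the barrier in electronic energy above the separated molecules in the gas phase comes to 6.3 kcal/mol at B3LYP-D3(BJ)/def2-SVP, 13.3 kcal/mol at B3LYP/def2-SVP, 7.8 kcal/mol at M06-2X/6-31G(d), 10.9 kcal/mol at M06-2X/def2-TZVP and 5.6 kcal/mol at PBE0-D3(BJ)/def2-SVP.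

Now the reaction energies. The geometry's own level yields a reaction energy in electronic energy between the separate, relaxed molecules of the two sides at B3LYP-D3(BJ)/def2-SVP in the gas phase that comes to -58.5 kcal/mol. With the dispersion term left out, the calculation has a reaction energy in electronic energy between the separate, relaxed molecules of the two sides at B3LYP/def2-SVP//B3LYP-D3(BJ)/def2-SVP in the gas phase that comes to -51.8 kcal/mol. Next come a reaction energy in electronic energy between the separate, relaxed molecules of the two sides at M06-2X/6-31G(d)//B3LYP-D3(BJ)/def2-SVP in the gas phase that comes to -64.1 kcal/mol and a reaction energy in electronic energy between the separate, relaxed molecules of the two sides at M06-2X/def2-TZVP//B3LYP-D3(BJ)/def2-SVP in the gas phase that comes to -56.7 kcal/mol. The remaining level returns a reaction energy in electronic energy between the separate, relaxed molecules of the two sides at PBE0-D3(BJ)/def2-SVP//B3LYP-D3(BJ)/def2-SVP in the gas phase that comes to -67.2 kcal/mol.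

What remains is the set of shifts in the barrier, taken in the same order. As for the dispersion term, at B3LYP-D3(BJ)/def2-SVP, in electronic energy, the D3(BJ) dispersion term lowers the barrier, counted from the separated molecules, by 7.1 kcal/mol. Turning to the next pair of levels, in electronic energy in the gas phase, the change from B3LYP-D3(BJ)/def2-SVP to M06-2X/6-31G(d)//B3LYP-D3(BJ)/def2-SVP raises the barrier, counted from the separated molecules, by 1.6 kcal/mol. On the same structures, in electronic energy in the gas phase, the change from B3LYP-D3(BJ)/def2-SVP to M06-2X/def2-TZVP//B3LYP-D3(BJ)/def2-SVP raises the barrier, counted from the separated molecules, by 4.6 kcal/mol. Finally, in electronic energy in the gas phase, the change from B3LYP-D3(BJ)/def2-SVP to PBE0-D3(BJ)/def2-SVP//B3LYP-D3(BJ)/def2-SVP moves the barrier, counted from the separated molecules, by 0.7 kcal/mol, which counts as about the same.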